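`C[CH:3](O)/[CH:5]=[N:9]\[CH2:7]N`

Two bonds have to break here and one has to form. C3-C5 breaks, C7-H7 breaks, and C3-H7 forms. The starting material is `C[CH:3](O)/[CH:5]=[N:9]\[CH2:7]N`, an imine in which C5 is doubly bonded to N9. C5 carries the carbinol carbon C3, which holds a methyl group and a hydroxyl group. On the other side of N9 stands C7, which holds an amino group and the hydrogen H7.

The whole change reads `C[CH:3](O)/[CH:5]=[N:9]\[CH2:7]N>>C[CH2:3]O.N[CH:7]=[N+:9]=[CH-:5]`. The carbinol carbon C3 leaves C5 and picks up H7 from C7, which gives `CCO`. What remains is `[CH-:5]=[N+:9]=[CH:7]N`, a three-atom chain C7, N9, C5 with the amino group still on C7. In the drawing C7 is now doubly bonded to N9, N9 carries a positive formal charge and C5 a negative one.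

A chemist who looks at this scheme has some plain questions. How does the molecule look while C3 is on its way from C5 to H7? Where on the path does the transition state lie? At that point, which of the bonds has come further? And how high is the climb?

Two conventions come before any number. On the energies, the level is B3LYP-D3(BJ)/def2-SVP in the gas phase and the energies are given in electronic energy, unless something else is named; a barrier is counted from the minimum at the reactant end of the path. On the bonds, by bond order is meant the Wiberg bond order in the IAO basis, by charge the IAO charge.

Now walk along the path from the reactant end. The thing to look at is the distance between C3 and C5, and beside it the two contacts of H7, one to C7 and one to C3. In the calculation, at 24% of the stretch of the path in which the bonds change the electronic energy at B3LYP-D3(BJ)/def2-SVP in the gas phase is 54.0 kcal/mol above the minimum at the reactant end of the path, with C3-H7 at 2.01 Å (bond order 0.03), C3-C5 at 2.15 Å (0.72), C7-H7 at 1.09 Å (0.90).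

Next, keep an eye on H7 itself, which has to change partners somewhere along the way, and on the energy. Where is the top? According to the computed path, the transition state comes at 72% of the stretch of the path in which the bonds change. The atoms to inspect there are again C3, C5, C7 and H7: at 72% of the stretch of the path in which the bonds change the electronic energy at B3LYP-D3(BJ)/def2-SVP in the gas phase is 81.4 kcal/mol above the minimum at the reactant end of the path, with C3-H7 at 1.54 Å (bond order 0.34), C3-C5 at 2.57 Å (0.31), C7-H7 at 1.25 Å (0.59).

How do the bonds stand against each other at this point? For the carbon-carbon bond and the new bond to hydrogen, C3-C5 is further along than C3-H7 at the transition state. For the two bonds that are given up, at the transition state, C7-H7 is less advanced than C3-C5. As for the place of the saddle point as a whole, judged by how far the bond changes have come, the transition state is central. Is there any stop on the way? The computed profile says that the path has a single stage.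

That leaves the height of the climb. The path's own top corresponds to an 81.4 kcal/mol barrier in electronic energy above the minimum at the reactant end of the path at B3LYP-D3(BJ)/def2-SVP in the gas phase. Energies taken on the same geometries with the second method give a 90.9 kcal/mol barrier in electronic energy above the minimum at the reactant end of the path at ωB97M-V/def2-TZVP//B3LYP-D3(BJ)/def2-SVP in the gas phase.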